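Note to self on one swapped group. The methylthio member is drawn as `CS/[CH:9]=[CH:1]/[CH:2]=[CH2:5].C1CC([CH:6]=[O:7])C1>>CS[C@@H:9]1[CH:1]=[CH:2][CH2:5][C@@H:6](C2CCC2)[O:7]1` and the acetyl member as `CC(=O)/[CH:9]=[CH:1]/[CH:2]=[CH2:5].C1CC([CH:6]=[O:7])C1>>CC(=O)[C@@H:9]1[CH:1]=[CH:2][CH2:5][C@@H:6](C2CCC2)[O:7]1`. Both use the same aldehyde, `[O:7]=[CH:6]C1CCC1`, with a cyclobutyl ring on the aldehyde carbon C6. The diene end C5 is a bare methylene end, and the other end, C9, carries the group that varies. C5-C6 and C9-O7 form, and a six-membered ring closes. Along the way C1-C9 drops to a single bond, C2-C1 rises to a double bond, and C5-C2 and C6-O7 each drop to a single bond. The swap therefore sits on an atom that gains a bond: the sulfur in one member and the acetyl carbonyl carbon in the other stand directly on C9.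

The forecaster reasoned that the difference would rest on what the group on C9 does to the diene. The forecaster pictured the methylthio group as a strong pi donor that would concentrate density on C5 for attack on the aldehyde carbon C6. The sulfur lone pair should stabilize positive charge building at C9. The forecaster thought the acetyl group a pi acceptor that would leave the diene little to give the aldehyde carbon. It should also destabilize that charge at C9. The forecaster expected the methylthio diene to have the lower barrier by a clear margin.

Unless something else is named, an energy here is an electronic energy at ωB97M-V/def2-TZVP on geometries from B3LYP-D3(BJ)/def2-SVP in the gas phase and a barrier is counted from the separated molecules. On the order of the two barriers, the blind forecast that the methylthio member would have the lower barrier holds: the barrier in electronic energy above the separated molecules at ωB97M-V/def2-TZVP//B3LYP-D3(BJ)/def2-SVP in the gas phase for the acetyl member, 26.2 kcal/mol, is higher than that for the methylthio member, 21.6 kcal/mol. The blind forecast of 7.0 kcal/mol for the gap by which the methylthio member would lie below the other, both barriers taken in electronic energy above the separated molecules at ωB97M-V/def2-TZVP//B3LYP-D3(BJ)/def2-SVP in the gas phase, came out 2.4 kcal/mol too large. For the swap on C9, the barrier in electronic energy above the separated molecules at ωB97M-V/def2-TZVP//B3LYP-D3(BJ)/def2-SVP in the gas phase of the acetyl member lies 4.6 kcal/mol above that of the methylthio member.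

Now each member's transition state. The reacting atoms form a ring of six atoms in both, exo with the cyclobutyl group as reference, and the acetyl carbonyl group is s-cis. By bond order is meant the Wiberg bond order in the IAO basis, by charge the IAO charge, at B3LYP-D3(BJ)/def2-SVP.

The group stands on C9. The bond to ask about next is C9-O7. The share of its change in bond order that C9-O7 has made at the transition state of the acetyl member, 34%, is larger than that at the transition state of the methylthio member, 26%. On the two atoms of that bond, the charge on C9 at the transition state of the acetyl member, -0.05 e, is more positive than that at the transition state of the methylthio member, -0.14 e, and the charge on O7 at the transition state of the methylthio member, -0.50 e, is more negative than that at the transition state of the acetyl member, -0.47 e.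

Turning to C5-C6 and its two carbon atoms, the two members are about the same in the share of its change in bond order that C5-C6 has made, the charge on C5 and the charge on C6, all at the transition state. Comparing the two forming bonds inside each structure, at the transition state of the methylthio member, C9-O7 is less advanced than C5-C6, and at the transition state of the acetyl member, C9-O7 is less advanced than C5-C6.

Where the step ends: the reaction energy in electronic energy between the separate, relaxed molecules of the two sides at ωB97M-V/def2-TZVP//B3LYP-D3(BJ)/def2-SVP in the gas phase for the acetyl member, -26.1 kcal/mol, is higher than that for the methylthio member, -30.7 kcal/mol. Finally, on the barriers once again, the barrier in electronic energy above the separated molecules at B3LYP-D3(BJ)/def2-SVP in the gas phase for the methylthio member, 17.3 kcal/mol, is lower than that for the acetyl member, 21.3 kcal/mol.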